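`C[C@@H:7]1[C:4](=[O:2])[CH2:3][CH:5]=[C:1]1c1ccccc1F>>C/[CH:7]=[C:1](/c1ccccc1F)[CH:5]=[CH2:3].[C-:4]#[O+:2]`

`C[C@H:7]1[C:4](=[O:2])[CH2:3][CH:5]=[C:1]1C(F)(F)F>>C/[CH:7]=[C:1](/C(F)(F)F)[CH:5]=[CH2:3].[C-:4]#[O+:2]`

One class holds both reactions shown: taken from left to right as drawn, either one is a cheletropic loss of carbon monoxide from a cyclic ketone to a diene.

The two structures differ in a single group: the 2-fluorophenyl member carries a 2-fluorophenyl group on C1, and the trifluoromethyl member carries a trifluoromethyl group on that same atom. On the left-hand side of each reaction stands one molecule, a cyclic ketone with a five-membered ring. The ring holds C1, C7, C4, C3 and C5 in that sequence, with a double bond between C1 and C5 and with O2 doubly bonded to C4. On the right-hand side stand two molecules: an open-chain diene, whose chain is C7, C1, C5 and C3, and carbon monoxide, made up of C4 and O2. The same changes apply to both members. C7-C4 breaks and C3-C4 breaks, and the ring is gone. C7-C1 rises to a double bond, C5-C3 rises to a double bond, and C1-C5 drops to a single bond. C4-O2 rises to a triple bond. The changed group stays bonded to C1 on both sides. C1 is an atom whose bonds change, as one end of C7-C1 and of C1-C5, and on the left-hand side it stands next to C7, an end of the breaking bond C7-C4. On the right-hand side C1 is an inner carbon of the diene, between C7 and C5.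

The same structures, those optimised at B3LYP-D3(BJ)/def2-SVP, are used at both levels; a reaction energy is, for both members, the difference between the separate, relaxed molecules of the two sides, left-hand side subtracted from right-hand side; lower means more negative or less positive, and a lower member is named only where the two differ by more than 1.0 kcal/mol; only the level changes; the reaction energies stay electronic and in the gas phase.

At B3LYP/def2-SVP the 2-fluorophenyl member shows a reaction energy of 28.6 kcal/mol, the trifluoromethyl member one of 26.1 kcal/mol, so that the trifluoromethyl member lies 2.5 kcal/mol lower.

For the reaction energy at B3LYP-D3(BJ)/def2-SVP the calculation returns 32.5 kcal/mol for the 2-fluorophenyl member and 30.0 kcal/mol for the trifluoromethyl member; the two differ by 2.5 kcal/mol, with the trifluoromethyl member the lower.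

Run the trifluoromethyl member's reaction forwards and the 2-fluorophenyl member's backwards, on paper: the energy of that exchange is the trifluoromethyl member's reaction energy less the 2-fluorophenyl member's.

Between B3LYP/def2-SVP and B3LYP-D3(BJ)/def2-SVP the shifts in reaction energy are +3.9 kcal/mol for the 2-fluorophenyl member, +3.9 kcal/mol for the trifluoromethyl member: the difference stays at -2.5 kcal/mol, the same to the tenth.

In this class, where 320 pairs of 264 reactions are counted, by size, reaction energies shift by 3.9 kcal/mol in the median and differences change by 0.2 kcal/mol; eight in ten differences change by no more than 0.4 kcal/mol; a lower member can be named at B3LYP/def2-SVP in 192 pairs: at B3LYP-D3(BJ)/def2-SVP the same member is lower in 178, the other in none, and the call is too close in 14; this pair is part of that count.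

If a further pair from the class is to be judged, the difference at B3LYP/def2-SVP is kept as the estimate at B3LYP-D3(BJ)/def2-SVP, with 0.4 kcal/mol either way covering eight cases out of ten; the lower member stays the lower in 178 of 192 pairs that can be ranked; single reaction energies are shifted at least twice as much, 3.9 kcal/mol against 0.2 kcal/mol in the median; what is measured is the change of level, not the error of either level.

In this pair the difference is the same to the tenth at both settings, within the rule's 0.4 kcal/mol; at B3LYP/def2-SVP as at B3LYP-D3(BJ)/def2-SVP, the lower reaction energy belongs to the trifluoromethyl member.

How often such an estimate holds was counted on some computed cases of the class; for further cases it may hold less often.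

The reaction energies are better taken from ωB97M-V/def2-TZVP, which on the same geometries gives +27.3 kcal/mol for the 2-fluorophenyl member and +25.4 kcal/mol for the trifluoromethyl member.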